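`CC(=O)c1ccc([C@:9]2(C)[CH2:1][C:7](=O)[O:2]2)cc1>>CC(=O)c1ccc([C:9](C)=[CH2:1])cc1.O=[C:7]=[O:2]`

`CCC[C@@:9]1(C)[CH2:1][C:7](=O)[O:2]1>>CCC[C:9](C)=[CH2:1].O=[C:7]=[O:2]`

The pair shown is made of two reactions of a single class: from left to right as drawn, a loss of carbon dioxide from a beta-lactone ([2+2] cycloreversion to an alkene) each time.

Both reactions share one core. On the left-hand side stands a single molecule built on a four-membered ring of C9, C1, C7 and O2, in which C7 carries a carbonyl oxygen and C9 carries a methyl group. On the right-hand side stand two molecules, an alkene and carbon dioxide. The alkene holds C1 and C9; the carbon dioxide holds C7, O2 and the carbonyl oxygen. The ring is gone: C1-C7 breaks and C9-O2 breaks. C1-C9, a single bond in the ring, rises to a double bond, and O2-C7, also a single bond in the ring, rises to a double bond. No two atoms that are unbonded on the left-hand side are bonded on the right-hand side.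

The group that is changed sits on C9, an atom whose bonds change. In the 4-acetylphenyl member, C9 is bonded directly to a carbon of a benzene ring, and the acetyl group stands para to that carbon, on no atom whose bonds change and next to none. In the propyl member, C9 is bonded directly to the end carbon of an unbranched chain of three carbons. On the right-hand side the group stands on C9, now an alkene carbon, and carbon dioxide holds no part of it.

Only the kind of energy changes; level and medium stay B3LYP-D3(BJ)/def2-SVP and the gas phase; structures are not part of the comparison: reactants and products are those of B3LYP-D3(BJ)/def2-SVP, and so are the harmonic frequencies; reaction energies are ranked with their signs, the more negative being the lower, and not ranked at 1.0 kcal/mol or less apart; one definition serves both members: right-hand side less left-hand side, taken between the separate, relaxed molecules of the two sides; each free energy is that of ideal gases at 1 atm and 298.15 K; where one molecule becomes two, vibration is traded for the free motion of a further molecule, and the entropy so gained puts the reaction energy in free energy below the electronic one.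

The reaction energies in electronic energy are -8.7 kcal/mol (the 4-acetylphenyl member) and -6.1 kcal/mol (the propyl member), so that the 4-acetylphenyl member lies 2.6 kcal/mol lower.

In free energy, -22.1 kcal/mol is computed as the reaction energy of the 4-acetylphenyl member, -20.1 kcal/mol as that of the propyl member: a difference of 2.0 kcal/mol, and the 4-acetylphenyl member lies lower.

The difference, the propyl member's reaction energy less the 4-acetylphenyl member's, is itself a reaction energy: that of a formal exchange, the propyl member's reaction run forwards and the 4-acetylphenyl member's run backwards.

The shifts from electronic energy to free energy are -13.4 kcal/mol (the 4-acetylphenyl member) and -14.0 kcal/mol (the propyl member); the difference reads +2.6 kcal/mol in electronic energy and +2.0 kcal/mol in free energy and so changes by 0.6 kcal/mol.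

For 196 pairs from 106 reactions of the class, a pair's difference changes by a median of 0.4 kcal/mol, against 13.7 kcal/mol for a reaction energy alone, both as sizes; in eight pairs out of ten the change is 0.7 kcal/mol or less; of 140 pairs with a lower member in electronic energy, that member is still the lower in free energy in 133, the other one in none, and the call is too close in 7; that count includes this pair.

If the pair is a new one of this class, the difference in free energy can be put equal to the one in electronic energy, a rule that is off by 0.7 kcal/mol or less eight times out of ten; the ranking is kept in 133 of 140 ranked pairs; the 0.4 kcal/mol of a difference compares with 13.7 kcal/mol for a reaction energy on its own: at least double; the counts compare one setting with the other and give no verdict on the harmonic treatment.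

Held against that rule, this pair's difference changes by 0.6 kcal/mol, within the rule's 0.7 kcal/mol; and the 4-acetylphenyl member keeps the lower reaction energy from electronic energy to free energy.

How often such an estimate holds was counted on some computed cases of the class; for further cases it may hold less often.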